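Question: which bonds change in the step `CC(C)(Br)[C:6]#[CH:1].C[S:4][OH:3]>>CC(C)(Br)/[CH:6]=[CH:1]/[S@@:4](C)=[O:3]`, and what barrier does it carry? On the alkyne, C1 is the terminal carbon and bears one hydrogen, while C6 bears a carbon that holds a bromine and two methyl groups. In the other molecule, S4 bears a methyl group and O3, and O3 bears H3. The step drawn here, read from left to right, is a syn addition of a sulfenic acid to an alkyne over five centres, giving the vinyl sulfoxide. H3 passes from O3 to C6: the O3-H3 bond breaks and the C6-H3 bond forms. The C1-S4 bond forms in the same step. The C6-C1 triple bond of the alkyne is a double bond in the product, and the sulfur-oxygen bond, single in the acid, is drawn double. In the product, C1 bears S4 and one hydrogen, and C6 bears the former H3 and the bromine-bearing carbon. Across the double bond, S4 stands trans to that carbon and cis to H3. Each barrier stands above the separated molecules; the level is B3LYP-D3(BJ)/def2-SVP throughout, and the kind of energy is electronic; the geometries are those optimised in the gas phase, and a solvent model enters by single-point energies on them. This step's barrier stands at 6.7 kcal/mol in the gas phase and at 8.9 kcal/mol in a conductor-like polarizable continuum model of acetonitrile, a shift of +2.2 kcal/mol with the change of medium. Looking at all 338 counted steps of this class, the same change of medium shifts the barrier by +3.0 kcal/mol in the median, and by +2.3 kcal/mol to +3.7 kcal/mol in eight of ten; this step belongs to those counted and lies below that span. With a further step of the class in view, add 3.0 kcal/mol to the value in the gas phase, and the result estimates that step's barrier in the conductor-like model of acetonitrile, plus or minus 0.7 kcal/mol (so far does the span reach from its median); such a margin leaves the continuum model's own error aside. This step's barrier by the rule is 6.7 kcal/mol plus 3.0 kcal/mol, which is 9.7 kcal/mol; the calculation in the conductor-like model of acetonitrile gives 8.9 kcal/mol; the gap, 0.8 kcal/mol, lies outside the margin; the barrier in the gas phase, left as it is, lies 2.2 kcal/mol from the value computed in the conductor-like model of acetonitrile.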